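Two molecules, one fork. I start from `COC(=O)C[N-:1]/[N+:4](C)=[N:3]/C` and `Cl[C:7]#[CH:2]`, and both paths begin with exactly this pair. I read the nitrogen chain atom by atom. N1 carries the negative charge and the methylene that leads to the ester group. N4, in the middle, carries the positive charge and a methyl group. N3 carries a methyl group too and is double-bonded to N4. The partner is a triple bond between C7 and C2, with chlorine on C7 and hydrogen on C2.

The chain has two ends, N1 and N3. The triple bond has two ends, C7 and C2. Each end of the chain has to find one carbon, so a ring of five atoms closes. The two carbons are different, and there are two ways to pair them up. That is the fork.

Path 1 is `COC(=O)C[N-:1]/[N+:4](C)=[N:3]/C.Cl[C:7]#[CH:2]>>COC(=O)C[N:1]1[N:4](C)[N:3](C)[CH:2]=[C:7]1Cl`. Here N3-C2 forms and N1-C7 forms. The chlorine ends up on the ring carbon bonded to N1. Path 2 is `COC(=O)C[N-:1]/[N+:4](C)=[N:3]/C.Cl[C:7]#[CH:2]>>COC(=O)C[N:1]1[N:4](C)[N:3](C)[C:7](Cl)=[CH:2]1`. Here N3-C7 forms and N1-C2 forms. The chlorine ends up on the ring carbon bonded to N3. Two bonds form on each path. On each, N3-N4 drops to a single bond and C2-C7 drops to a double bond. The products as drawn carry no formal charges. The ring atoms are the same in both, and only the pairing differs.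

I settle on three questions. How far have the new bonds come at each transition state? How high is each barrier? What do the two carbons look like at each saddle point?

I take the bonds now, and I fix my terms here: charges are IAO charges and bond orders are Wiberg bond orders in the IAO basis, at B3LYP-D3(BJ)/def2-SVP. On path 1 the reacting atoms form a ring of five atoms at the transition state. Does one new bond run ahead there? At the transition state of path 1, N1-C7 and N3-C2 are about equally far along. Path 2 has the same ring of five reacting atoms, with the carbons swapped. I ask the same thing of its two new bonds. At the transition state of path 2, N3-C7 and N1-C2 are about equally far along.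

I need the height of each saddle point next. Barriers are counted from the separated molecules; unless something else is named they are given in electronic energy, in the gas phase, at ωB97M-V/def2-TZVP//B3LYP-D3(BJ)/def2-SVP. I set the two paths side by side. The barrier in electronic energy above the separated molecules at ωB97M-V/def2-TZVP//B3LYP-D3(BJ)/def2-SVP in the gas phase on path 2, 27.0 kcal/mol, and that on path 1, 26.1 kcal/mol, are about the same. The gap comes next. The barrier in electronic energy above the separated molecules at ωB97M-V/def2-TZVP//B3LYP-D3(BJ)/def2-SVP in the gas phase of path 1 and that of path 2 lie 0.9 kcal/mol apart, which counts as about the same. Where does that leave the two paths? Path 1 and path 2 lie too close to name a winner.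

Now I compare the two transition states directly. What do their forming bonds and nitrogens look like? The two paths are about the same in the mean share of their change in bond order that the two forming bonds have made, the charge on N3, the charge on N1 and the synchronicity, all at the transition state. Where do the saddle points sit along the way from pair to ring? The transition state is early in both paths.

That leaves the carbons, where the pairing is swapped. C7 bears the chlorine on both paths. C2 meets N3 on path 1 and N1 on path 2. I read C2 with a charge of -0.23 e at the transition state of path 1 and C7 with a charge of -0.10 e. Turning to path 2, I read C2 with a charge of -0.23 e at the transition state of path 2 and C7 with a charge of -0.12 e.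

I move on to the far side of each path. The two ring products differ in one thing, the place of the chlorine. What does closing each ring give? The reaction energy in electronic energy between the separate, relaxed molecules of the two sides at ωB97M-V/def2-TZVP//B3LYP-D3(BJ)/def2-SVP in the gas phase on path 2, -57.4 kcal/mol, and that on path 1, -57.8 kcal/mol, are about the same.

I go back to the barriers once more. The barrier in electronic energy above the separated molecules at B3LYP-D3(BJ)/def2-SVP in the gas phase on path 2, 20.3 kcal/mol, and that on path 1, 19.8 kcal/mol, are about the same.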